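I start at the reactant end of the path, with the two partners as drawn. The step I have to work through is this one: `Cl[C:4]#[N+:5][O-:8].[CH2:1]=[S:6]>>Cl[C:4]1=[N:5][O:8][CH2:1][S:6]1`.

I read the left side atom by atom. `[O-:8][N+:5]#[C:4]Cl` is a chain of four heavy atoms: chlorine, C4, N5, O8. C4 carries the chlorine and is triple-bonded to N5. N5 bears the formal positive charge, O8 the formal negative one. So I have a three-atom unit, C4, N5, O8, with C4 and O8 as its two ends. The other partner, `[CH2:1]=[S:6]`, has two heavy atoms, C1 and S6, joined by a double bond. C1 carries two hydrogens.

The step drawn here, read from left to right, is a 1,3-dipolar cycloaddition of a nitrile oxide to a thiocarbonyl group.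

Now the right side. `Cl[C:4]1=[N:5][O:8][CH2:1][S:6]1` is a ring of five atoms, and I walk round it: C4, N5, O8, C1, S6, and back to C4. The chlorine stays on C4. The formal charges are gone from the drawing. I write down what that demands. Two bonds form: C4-S6 and O8-C1. S6-C1 drops to a single bond. C4-N5 is drawn triple on the left and double on the right. That much I can read from the drawing, and I move on.

The rest I have to ask of the calculation. I fix my terms. The level is B3LYP-D3(BJ)/def2-SVP in the gas phase and the energies are given in electronic energy, unless something else is named; a barrier is counted from the complex of the two partners. Also, bond orders are Wiberg bond orders in the IAO basis.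

Where does the transition state lie? The transition state lies at 22% of the stretch of the path in which the bonds change.

How high is it? The calculation gives a 1.8 kcal/mol barrier in electronic energy above the complex of the two partners at B3LYP-D3(BJ)/def2-SVP in the gas phase. Beside it stands a 3.7 kcal/mol barrier in electronic energy above the complex of the two partners at ωB97M-V/def2-TZVP//B3LYP-D3(BJ)/def2-SVP in the gas phase.

How far have the two forming bonds come at that saddle point? The two forming bonds have made 16% of their change in bond order at the transition state, on average: by that measure (under 40% early, over 60% late) it is early; where it lies on the way, in per cent of the stretch, is another measure. Along the path the bonds change in one stage.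

I take that as settled and walk on. My eyes stay on two pairs of atoms: C4 with S6, and O8 with C1.

How long are C4-S6 and O8-C1 at the next point I pick? At 26% of the stretch of the path in which the bonds change the electronic energy at B3LYP-D3(BJ)/def2-SVP in the gas phase is 1.7 kcal/mol above the complex of the two partners, with C4-S6 at 2.55 Å (bond order 0.22), O8-C1 at 2.36 Å (0.21).

I keep the same labels and go on to the next stop: S6 with C4, O8 with C1.

What do C4-S6 and O8-C1 show towards the close of the stretch? At 98% of that stretch the energy is -39.5 kcal/mol, with C4-S6 at 1.90 Å (bond order 0.95), O8-C1 at 1.46 Å (0.93).

At 98% of that stretch the path is not yet at its end: the energy there lies 5.8 kcal/mol above the minimum at the product end of the path. The step as a whole has a -45.3 kcal/mol reaction energy in electronic energy between the minima at the two ends of the path at B3LYP-D3(BJ)/def2-SVP in the gas phase. For steps of this kind the more reliable ωB97M-V/def2-TZVP puts the reaction energy about 10 kcal/mol lower than B3LYP-D3(BJ)/def2-SVP does, which would make it about -55 kcal/mol for this step.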